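The forecaster could see the structures, the bonds that change, the level and the medium, and it could see no number of the calculation. The step in front of it was `CCO[C:6](/[CH:4]=[CH:7]/CCC[CH:1]=[CH2:3])=[CH2:5]>>CCO[C:6]1=[CH:4][C@H:7]2CCC[C@@H:1]2[CH2:3][CH2:5]1`.

The step drawn here, read from left to right, is an intramolecular Diels-Alder reaction.

What does the drawing itself settle? C5, C6, C4 and C7 make up the diene, with the ethoxy group on C6, and C3 and C1 make up the terminal alkene. A chain of three methylene groups links C7 to C1. Two bonds form, C7-C1 and C5-C3. They close a six-membered ring of C1, C3, C5, C6, C4 and C7, and the chain closes a five-membered ring on C7 and C1. In the product C4-C6 rises to a double bond, while C7-C4, C6-C5 and C1-C3 each drop to a single bond. The drawing leaves open how high the climb is, how long the two new bonds are at the saddle point and what the transition state looks like.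

What barrier would a reader of the structures name? The forecaster reasoned that the ethoxy group on C6 would make the diene electron-rich. It also judged that the unactivated terminal alkene would offer no strong donor-acceptor match to pull the barrier down. The forecaster expected the tether to hold the alkene over the diene. It thought that the tether would have to twist to reach a trans-fused junction, and it thought that this twist would add to the cost. The forecaster concluded that these effects would leave the barrier neither especially low nor especially high.

What lengths would the two forming bonds have? The forecaster expected them to be unequal. It reasoned that C7-C1 would be the longer one, pinched by the short tether between two substituted carbons. It reasoned that C5-C3 would be noticeably shorter, since this bond would join two unsubstituted termini and C5 should be the most nucleophilic end of the diene.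

What would the transition state look like? The forecaster pictured the new bonds as still unfinished and the diene as already partly flattened. It concluded that the transition state would be central.

How high is the climb in the calculation? For the energies, the setting, unless another is named: electronic energy, PBE0-D3(BJ)/def2-TZVP//B3LYP-D3(BJ)/def2-SVP, the gas phase, with a barrier measured from the minimum at the reactant end of the path. The two ends of the path lie apart by a reaction energy that comes to -39.2 kcal/mol in electronic energy between the minima at the two ends of the path at PBE0-D3(BJ)/def2-TZVP//B3LYP-D3(BJ)/def2-SVP in the gas phase. Between them stands the saddle point, and the barrier in electronic energy above the minimum at the reactant end of the path in the gas phase, always with the saddle point and the minima on both sides as optimised at B3LYP-D3(BJ)/def2-SVP, comes to 23.5 kcal/mol at B3LYP-D3(BJ)/def2-SVP, 23.2 kcal/mol at B3LYP-D3(BJ)/6-31G(d), 25.9 kcal/mol at B3LYP-D3(BJ)/def2-TZVP, 27.5 kcal/mol at ωB97X-D/def2-SVP and 22.2 kcal/mol at PBE0-D3(BJ)/def2-TZVP. The blind forecast of 26.0 kcal/mol for the barrier in electronic energy above the minimum at the reactant end of the path at PBE0-D3(BJ)/def2-TZVP//B3LYP-D3(BJ)/def2-SVP in the gas phase came out 3.8 kcal/mol too high.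

How long are the forming bonds? The optimised saddle point has a trans ring fusion. The first bond to measure there is C7-C1 at 2.20 Å at the transition state. The forecast of 2.35 Å for C7-C1 came out 0.15 Å too long, which counts as a hit. The second bond to measure is C5-C3 at 2.24 Å. The forecast of 2.15 Å for C5-C3 came out 0.09 Å too short, which counts as a hit. Set side by side, C7-C1 at the transition state, 2.20 Å, is shorter than C5-C3, 2.24 Å.

What motion carries the molecule across? The calculation locates a single imaginary frequency of 516i cm-1, and of the stretching of the two forming bonds in the imaginary mode, C7-C1 makes up 44%. The path runs in one stage.

What remains is the progress of the bonds, and here by bond order is meant the Wiberg bond order in the IAO basis, by charge the IAO charge, at B3LYP-D3(BJ)/def2-SVP. In the diene the saddle point carries C4-C6 with a bond order of 1.32 at the transition state, C7-C4 with a bond order of 1.48 and C6-C5 with a bond order of 1.43. The alkene shows C1-C3 with a bond order of 1.50. For the new pair, the bond order of C7-C1 at the transition state, 0.36, and that of C5-C3, 0.40, are about the same. Along the path C5-C3 and C7-C1 change together, and C5-C3 and C7-C1 are about equally far along at the transition state. The two forming bonds have made 38% of their change in bond order on average at the transition state. The blind forecast that the transition state would be central does not hold: the saddle point is early.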